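Which bonds have to be made and broken, between which labelled atoms, in `[CH2:7]=[N+:4]=[N-:5].Fc1ccc([C:6](c2ccccc2)=[S:8])cc1>>Fc1ccc([C@:6]2(c3ccccc3)[N:5]=[N:4][CH2:7][S:8]2)cc1`, and where does the computed barrier of this step stand in its class?

As drawn, from left to right, this step is a 1,3-dipolar cycloaddition of a diazo compound to a thiocarbonyl group. The other way round in which these two partners could join is not computed here, so this calculation says nothing on which way round is preferred.

Two bonds have to be made: C7-S8 and N5-C6. C7-N4 drops to a single bond and S8-C6 drops to a single bond, in the same step, and neither of these two breaks. One partner is diazomethane. Its C7 is a methylene end carrying two hydrogens, N4 is the central nitrogen with the formal positive charge, and N5 is the terminal nitrogen with the formal negative charge. The other partner is a diaryl thioketone. Its carbon C6 carries S8 by a double bond, an unsubstituted phenyl ring, and a second phenyl ring with fluorine para to C6. S8 has no other neighbour in this molecule. The product has neutral nitrogens and holds a five-membered ring, with its atoms in the order C6, N5, N4, C7, S8 and a double bond between the two nitrogens as drawn. C6 now has four different neighbours, namely N5, S8 and the two aryl rings, and it is drawn with a defined configuration. C7 has S8, N4 and its two hydrogens as neighbours.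

A barrier is counted from the separated molecules; the level is B3LYP-D3(BJ)/def2-SVP throughout, and the kind of energy is electronic; the geometries are those optimised in the gas phase, and a solvent model enters by single-point energies on them. This step's barrier stands at 3.0 kcal/mol in the gas phase and at 2.9 kcal/mol in a conductor-like polarizable continuum model of acetonitrile, and the shift is -0.1 kcal/mol. With 46 steps of this class counted, eight of ten shifts lie from +0.8 kcal/mol to +2.6 kcal/mol, around a median of +1.8 kcal/mol; this step is not one of the counted; it lies below that span; most steps with a note of their own were left out of such counts, and so was this one. Turning to a further step of this class, its barrier in the gas phase plus 1.8 kcal/mol stands for the one in the conductor-like model of acetonitrile, the margin being 1.0 kcal/mol, the farthest that the span runs from its median; the margin is as wide as the shift scatters in the class and says nothing of a model's accuracy; with 1.0 kcal/mol of margin on 1.8 kcal/mol, eight cases of ten share the sign of the shift, while its size runs from +0.8 kcal/mol to +2.6 kcal/mol. This step's barrier by the rule is 3.0 kcal/mol plus 1.8 kcal/mol, which is 4.8 kcal/mol; the calculation in the conductor-like model of acetonitrile gives 2.9 kcal/mol, so that 1.9 kcal/mol lies between the two, outside the margin; had nothing been added, only 0.1 kcal/mol would lie between the two: this step is served better without the rule.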